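`CS[C:1](=O)[O:4]/[CH:9]=[CH:6]\[CH:8]=[N:5]\C`

N5-C1 is the new bond and O4-C1 is the bond that breaks in `CS[C:1](=O)[O:4]/[CH:9]=[CH:6]\[CH:8]=[N:5]\C>>CS[C:1](=O)[N:5](C)/[CH:8]=[CH:6]\[CH:9]=[O:4]`.

The step drawn here, read from left to right, is a 1,5-shift of an acyl group from oxygen to nitrogen.

What is the group that changes its partner? It is built on C1, which carries a doubly bonded oxygen and a methylthio group on both sides of the reaction. The third neighbour of C1 is O4 in the reactant and N5 in the product. The bonds from C1 to sulfur and to its doubly bonded oxygen stand outside the list of bonds that change.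

What lies between the two ends? In the reactant, O4 is bonded to C9, and C9 is doubly bonded to C6. C6 is singly bonded to C8, and C8 is doubly bonded to N5, which bears a methyl group. C9, C6 and C8 each carry one hydrogen. As drawn, O4 and C8 stand cis across the C9-C6 double bond.

Does either structure carry a formal charge or a ring? Neither does: both are neutral open chains.

What happens to the bonds of the chain? C8-C6 rises to a double bond, and C9-O4 rises to a double bond. N5-C8 drops to a single bond, and C6-C9 drops to a single bond. Each hydrogen stays on its carbon.

What is new in the product? In `CS[C:1](=O)[N:5](C)/[CH:8]=[CH:6]\[CH:9]=[O:4]`, N5 bears C1, its methyl group and C8, O4 is the oxygen of an aldehyde group at C9, and N5 and C9 stand cis across the C8-C6 double bond.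

The geometries come from B3LYP-D3(BJ)/def2-SVP; the barriers, electronic energies in the gas phase, count from the reactant at its lowest located minimum. From B3LYP-D3(BJ)/def2-SVP to ωB97M-V/def2-TZVP this step's barrier goes from 12.0 kcal/mol to 14.8 kcal/mol: by +2.8 kcal/mol. Its class, 96 steps computed alike, has a median of +2.3 kcal/mol for that change, with eight of ten from +1.2 kcal/mol to +3.1 kcal/mol: this step lies inside that span. The barrier at B3LYP-D3(BJ)/def2-SVP with the class's median added came within 1.1 kcal/mol of the barrier at ωB97M-V/def2-TZVP in eight of ten or more of these steps: allow for as much on a next step of the class. For this step the sum is 14.3 kcal/mol and the barrier at ωB97M-V/def2-TZVP 14.8 kcal/mol: 0.5 kcal/mol apart, within the allowance; taken as it is, the barrier at B3LYP-D3(BJ)/def2-SVP misses that at ωB97M-V/def2-TZVP by 2.8 kcal/mol; this step is itself among the 96 steps counted.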